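The reactant `CO/[C:7](=[N:8]\C)[N-:4][N+:6]#[C:1]c1ccc(Br)cc1` carries a bromophenyl group on C1, and C1 is drawn with a triple bond to N6. N6 bears the formal positive charge and is bonded to N4, which bears the formal negative charge. N4 is joined to C7, which holds a methoxy group and a double bond to N8, and N8 carries a methyl group. The chain C1, N6, N4, C7, N8 thus has C1 and N8 as its two ends, one with the aryl group and the other with the methyl group.

The step runs as `CO/[C:7](=[N:8]\C)[N-:4][N+:6]#[C:1]c1ccc(Br)cc1>>CO[c:7]1[n:8](C)[c:1](-c2ccc(Br)cc2)[n:6][n:4]1`. The step drawn here, read from left to right, is a ring closure of an N-imidoyl nitrile imine to a 4H-1,2,4-triazole. The product contains a five-membered ring that bears the methoxy, methyl and bromophenyl groups.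

One bond is drawn as new: C1-N8 forms. No bond is drawn as breaking, yet the bonds of the chain have to change their character. N4-C7 gains double-bond character, C7-N8 loses double-bond character, and C1-N6 loses triple-bond character. Three questions arise. How close have the two chain ends come at the transition state? How much of the new bond exists there, and how far have its neighbours moved? Does charge shift on the two atoms that meet?

The transition state has a C1-N8 distance of 2.46 Å at the transition state, set against a C1-N8 distance of 1.39 Å at the product end of the path. The charges are IAO charges and the bond orders are of Wiberg's kind, in the IAO basis, at B3LYP-D3(BJ)/def2-SVP. The new bond appears as C1-N8 with a bond order of 0.18 at the transition state, and C1-N8 has made 12% of its change in bond order. The neighbouring bonds of the chain stand as N4-C7 with a bond order of 1.13, C1-N6 with a bond order of 2.19 and C7-N8 with a bond order of 1.65. For the carbon end of the new bond, the calculation has C1 with a charge of 0.09 e at the reactant end of the path and C1 with a charge of 0.16 e at the transition state. The nitrogen end shows N8 with a charge of -0.41 e at the reactant end of the path and N8 with a charge of -0.39 e at the transition state. This is an early transition state.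

How high is the climb to this point, and where does the step end? Unless something else is named, barriers are counted from the reactant at its lowest located minimum and given in free energy (harmonic, 1 atm), in the gas phase, at ωB97M-V/def2-TZVP//B3LYP-D3(BJ)/def2-SVP. The climb comes out as a barrier of 5.1 kcal/mol above the reactant at its lowest located minimum, in free energy (harmonic, 1 atm) at ωB97M-V/def2-TZVP//B3LYP-D3(BJ)/def2-SVP in the gas phase. The step ends with a reaction energy that comes to -54.0 kcal/mol between the reactant and the product, each at its lowest located minimum, in free energy (harmonic, 1 atm) at ωB97M-V/def2-TZVP//B3LYP-D3(BJ)/def2-SVP in the gas phase.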